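`Cl[C:5]#[N+:8][N-:4]c1ccccc1.C[CH:1]=[CH2:2]`

One thing differs between our two alkenes: the group on C1. On the left of the board we draw `[CH2:2]=[CH:1]C`, where C1 carries a methyl group; on the right we draw `[CH2:2]=[CH:1]C(=O)C(F)(F)F`, where C1 carries a trifluoroacetyl group. Both meet the same partner, `Cl[C:5]#[N+:8][N-:4]c1ccccc1`, a chain of C5, N8 and N4 with chlorine on C5 and the phenyl ring on N4.

Let us write out the step for the trifluoroacetyl member: `Cl[C:5]#[N+:8][N-:4]c1ccccc1.O=C(C(F)(F)F)[CH:1]=[CH2:2]>>O=C(C(F)(F)F)[C@@H:1]1[N:4](c2ccccc2)[N:8]=[C:5](Cl)[CH2:2]1`. Two bonds form, C5-C2 and N4-C1, while C2-C1 drops to a single bond and C5-N8 drops from a triple to a double bond. The product `O=C([C@H:1]1[CH2:2][C:5](Cl)=[N:8][N:4]1c1ccccc1)C(F)(F)F` has a five-membered ring, and the methyl member closes the same ring. We note where the group stands: directly on C1, an atom that gains a bond. Its neighbour C2 gains the other new bond.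

Some questions go on the board. What does this one change do to the barrier? How long are the two new bonds at each transition state? Where does the charge sit on the reacting atoms?

We begin with the energy, and we fix our convention: what follows is electronic energy at ωB97M-V/def2-TZVP on geometries from B3LYP-D3(BJ)/def2-SVP in the gas phase wherever nothing else is named, with each barrier counted from the separated molecules. Then the barrier itself: going from the methyl member to the trifluoroacetyl member lowers the barrier in electronic energy above the separated molecules at ωB97M-V/def2-TZVP//B3LYP-D3(BJ)/def2-SVP in the gas phase by 7.2 kcal/mol, from 3.4 kcal/mol to -3.8 kcal/mol.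

Now we turn to the two transition states, with one definition in hand: by bond order is meant the Wiberg bond order in the IAO basis, by charge the IAO charge, at B3LYP-D3(BJ)/def2-SVP. We take the new bonds one at a time. The group stands on C1. The partner of C1 in this step is N4. How long is N4-C1 in each member? In the optimised structures, N4-C1 at the transition state of the trifluoroacetyl member, 2.74 Å, is longer than that bond at the transition state of the methyl member, 2.59 Å. What of C5-C2, at the methylene end of the alkene? Here C5-C2 at the transition state of the methyl member, 2.38 Å, is shorter than that bond at the transition state of the trifluoroacetyl member, 2.46 Å. Where on the path do these two structures stand? The transition state is early in both members.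

Now the charges, beginning with the atom that carries the group: the charge on C1 at the transition state of the trifluoroacetyl member, -0.20 e, is more negative than that at the transition state of the methyl member, -0.10 e. Its neighbour comes next: the charge on C2 at the transition state of the methyl member, -0.30 e, is more negative than that at the transition state of the trifluoroacetyl member, -0.24 e. Then we look across to the nitrogen that bears the phenyl ring: the charge on N4 at the transition state of the methyl member, -0.18 e, is more negative than that at the transition state of the trifluoroacetyl member, -0.15 e.

The step ends in the ring we drew: the reaction energy in electronic energy between the separate, relaxed molecules of the two sides at ωB97M-V/def2-TZVP//B3LYP-D3(BJ)/def2-SVP in the gas phase for the methyl member, -77.1 kcal/mol, is lower than that for the trifluoroacetyl member, -72.9 kcal/mol.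

Does the C5-C2 distance go along with the barrier here?

In this pair the lower barrier in electronic energy above the separated molecules at ωB97M-V/def2-TZVP//B3LYP-D3(BJ)/def2-SVP in the gas phase goes with the longer C5-C2 distance at the transition state.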